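For the step `C[C:4]1=[C:8](c2cccc(F)c2)[C@@H:2]2CC[C@H:6]1[C:1]2=[O:5]>>C[C:4]1=[CH:6]CC[CH:2]=[C:8]1c1cccc(F)c1.[C-:1]#[O+:5]`, how high is the barrier, how long are the two breaking bonds at the transition state, and where along the path does that saddle point stand?

On seeing the structures, the forecaster pictured C1 as a one-carbon carbonyl bridge between the bridgeheads C2 and C6. The step drawn here, read from left to right, is a cheletropic loss of carbon monoxide from a cyclic ketone to a diene.

The drawn reactant settles the connectivity. C1 carries O5 and is bonded to C2 and C6. C2 is also bonded to C8, C6 is also bonded to C4, and C4 and C8 share a double bond. C4 bears a methyl group and C8 bears a fluorophenyl ring. The third bridge between C2 and C6 is a chain of two methylene groups. Both C2-C1 and C6-C1 break. As drawn, C2-C8 rises to a double bond, C4-C6 rises to a double bond, C8-C4 drops to a single bond, and C1-O5 rises to a triple bond. The organic product is a six-membered ring that carries a conjugated diene.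

What must this loss cost? The forecaster thought that the gain of a conjugated diene and of a very stable small molecule would drive the loss of the bridge. It reasoned that the aryl group and the methyl group would extend conjugation in the product diene. Those two groups should stabilise the developing double bonds, and they should bring the barrier beneath that of an unsubstituted analogue. The forecaster concluded with a single figure for the barrier.

For the two breaking bonds, the forecaster reasoned that they would stretch unequally. It expected the emerging C2-C8 double bond to be conjugated with the fluorophenyl ring. The forecaster thought that this ring would better accommodate the unsaturation developing at C2. C6 should gain conjugation only with a methyl-bearing carbon. So the forecaster expected C2-C1 to be the more stretched of the two. It expected both to stand well beyond a normal single bond and short of full rupture. Given these intermediate stretches, the forecaster expected a central transition state.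

Now to the calculation. For the numbers that follow, energies are given in electronic energy at ωB97M-V/def2-TZVP//B3LYP-D3(BJ)/def2-SVP in the gas phase, unless something else is named, and a barrier is counted from the minimum at the reactant end of the path. The climb comes out as a barrier of 39.2 kcal/mol in electronic energy above the minimum at the reactant end of the path at ωB97M-V/def2-TZVP//B3LYP-D3(BJ)/def2-SVP in the gas phase. The blind forecast of 27.0 kcal/mol for the barrier in electronic energy above the minimum at the reactant end of the path at ωB97M-V/def2-TZVP//B3LYP-D3(BJ)/def2-SVP in the gas phase lies 12.2 kcal/mol under the calculated value. Next comes a reaction energy in electronic energy between the minima at the two ends of the path at ωB97M-V/def2-TZVP//B3LYP-D3(BJ)/def2-SVP in the gas phase that comes to 7.4 kcal/mol.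

The geometry starts from C2-C1 measuring 1.54 Å at the reactant end of the path and C6-C1 measuring 1.54 Å. The calculation then has C2-C1 measuring 2.04 Å at the transition state. On that bond, the forecast of 2.25 Å for C2-C1 is 0.21 Å longer than the calculated value. The partner bond comes out with C6-C1 measuring 2.16 Å. The forecast of 2.05 Å for C6-C1 is 0.11 Å shorter than the calculated value and counts as a hit. The guess that C2-C1 would be the more stretched of the two does not hold, as C6-C1 comes out longer.

For the bonding, by bond order is meant the Wiberg bond order in the IAO basis, by charge the IAO charge, at B3LYP-D3(BJ)/def2-SVP. The two bonds to the carbonyl carbon carry a bond order of 0.43 for C2-C1 at the transition state and a bond order of 0.36 for C6-C1. Around the ring, the optimised structure shows a bond order of 1.33 for C2-C8, a bond order of 1.40 for C4-C6 and a bond order of 1.33 for C8-C4. The departing carbonyl group has a bond order of 2.21 for C1-O5. Its carbon runs from a charge of 0.40 e on C1 at the reactant end of the path to a charge of 0.18 e on C1 at the transition state.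

How far have the breaking bonds come? C2-C1 stands at 54% of its change in bond order, and C6-C1 stands at 61% of its change in bond order. The two breaking bonds have made 57% of their change in bond order on average. The same structure has a synchronicity of 0.94 at the transition state. Along the path the bonds change in one stage. On where the saddle point stands, the blind forecast that the transition state would be central holds: the saddle point is central.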